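Let us put the reactant on the board as it stands at its own end of the path, every bond still as drawn: `C=[C:1]1[C-:6](O)[C@@H:9](C)[N@@H+:8]1N`. We have a ring of four atoms, C1, C6, C9 and N8. C1 carries a methylene group outside the ring. C6 carries the hydroxyl group and the formal negative charge. C9 carries a methyl group and a hydrogen. N8 carries a hydrogen, an amino group and the formal positive charge, and it is bonded to both C1 and C9.

Now the product next to it: `C=[C:1](/[C:6](O)=[CH:9]\C)[NH:8]N`. The ring is gone and we have an open chain. Reading one drawing against the other, N8-C9 breaks, and that is the only bond that disappears from the drawing. C6-C9 rises to a double bond, and both formal charges vanish from the drawing. N8 stays on C1 and keeps its amino group. The reacting atoms at the transition state are the four atoms of the ring itself.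

So what do we want to know? How high is the climb? Where along the bond change does the transition state lie? How long is N8-C9 at the points where we stop, and how much bond order does it still hold there?

Two conventions go on the board, so that we all read the numbers the same way. For the bonds, bond orders are Wiberg bond orders in the IAO basis and charges are IAO charges. For the energies, barriers are counted from the minimum at the reactant end of the path; unless something else is named they are given in electronic energy, in the gas phase, at B3LYP-D3(BJ)/def2-SVP.

We walk from the reactant end and keep our eyes on the ring bond between the nitrogen and the methyl-bearing carbon. At our opening stop, 3% into the stretch of the path in which the bonds change, the electronic energy at B3LYP-D3(BJ)/def2-SVP in the gas phase stands at 7.0 kcal/mol above the minimum at the reactant end of the path; N8-C9 is 1.62 Å long (bond order 0.83).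

Next we ask for the top of the profile. For the height, the calculation gives a barrier of 11.6 kcal/mol in electronic energy above the minimum at the reactant end of the path at B3LYP-D3(BJ)/def2-SVP in the gas phase. On the same geometries it also gives a barrier of 14.9 kcal/mol in electronic energy above the minimum at the reactant end of the path at ωB97M-V/def2-TZVP//B3LYP-D3(BJ)/def2-SVP in the gas phase. As for its place, the transition state comes at 27% of the stretch of the path in which the bonds change, and judged by how far the bond changes have come, the transition state is early.

Where does the breaking bond itself reach its midpoint? According to the calculation, N8-C9 reaches half of its change at 39% of the stretch of the path in which the bonds change. Does anything interrupt the path on the way over? In the calculation, the path runs in one stage.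

Now we go on toward the product end and look once more at the same pair of atoms, and at where the energy stands relative to our zero. At this stop, 75% into the stretch of the path in which the bonds change, the electronic energy at B3LYP-D3(BJ)/def2-SVP in the gas phase stands at -9.3 kcal/mol above the minimum at the reactant end of the path; N8-C9 is 2.21 Å long (bond order 0.14).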